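Come to the board and read this step with me: `CCOc1cccc([C:6]#[N+:9][S-:5])c1.Br[C:1]#[CH:4]>>CCOc1cccc(-[c:6]2[n:9][s:5][c:1](Br)[cH:4]2)c1`.

The first thought on seeing these structures would be of the driving force, and the forecaster reasoned that the dipole on the left was a high-energy, short-lived species. It expected a strongly exergonic step. That should put the transition state on the reactant side of the path, and the forecaster concluded that it would be early.

What can you read straight off the drawing? Two bonds form: C6-C4 and S5-C1. The product carries a five-membered ring. C1 bears the bromine, and C6 bears the ethoxyphenyl group.

The step drawn here, read from left to right, is a 1,3-dipolar cycloaddition of a nitrile sulfide to an alkyne.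

Partner A is `CCOc1cccc([C:6]#[N+:9][S-:5])c1`, which bears S5, C6 and N9, and partner B is `[CH:4]#[C:1]Br`, which bears C1 and C4.

So what should the transition state look like? The forecaster expected long forming bonds, with C6-C4 the shorter and more developed of the two. The forecaster reasoned that sulfur was simply the bigger atom, and it expected the bromine on C1 to keep S5-C1 longer still.

And the barrier? The forecaster reasoned that a reactive dipole and a small, activated alkyne would keep the intrinsic electronic barrier within bounds. It expected two molecules combining into one to pay an entropy penalty, and that penalty should lift the free-energy barrier above the electronic one.

Now let the calculation speak. What do you find at the saddle point? It has a single imaginary frequency of 379i cm-1, and the path has a single stage.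

Look at the carbon-carbon contact, where the optimised structure has C6-C4 measuring 2.33 Å at the transition state. The forecast of 2.25 Å for C6-C4 came out 0.08 Å too short, which counts as a hit.

Now the sulfur end, with S5-C1 measuring 2.76 Å. The forecast of 2.55 Å for S5-C1 came out 0.21 Å too short.

For scale, keep in mind C6-C4 measuring 1.44 Å at the product end of the path and S5-C1 measuring 1.73 Å. How is the motion at the saddle point shared out? C6-C4 makes up 67% of the stretching of the two forming bonds in the imaginary mode, and S5-C1 makes up 33% of the stretching of the two forming bonds in the imaginary mode.

Next come bond orders and charges: by bond order is meant the Wiberg bond order in the IAO basis, by charge the IAO charge, at B3LYP-D3(BJ)/def2-SVP. The two triple bonds stand at a bond order of 2.17 for C6-N9 at the transition state and a bond order of 2.61 for C4-C1. The new contacts show a bond order of 0.22 for C6-C4 and a bond order of 0.21 for S5-C1. Put as progress, C6-C4 stands at 18% of its change in bond order, and S5-C1 stands at 16% of its change in bond order. The two forming bonds have made 17% of their change in bond order on average. The blind forecast that the transition state would be early holds: the transition state is early.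

What about charge? Partner A has given up 0.08 e of charge at the transition state, and partner B has taken up 0.08 e of charge at the transition state. On the sulfur atom you can set S5 with a charge of -0.11 e at the reactant end of the path beside S5 with a charge of 0.04 e at the transition state.

Now we need energies, and a word on the convention comes with them: energies are given in free energy (low modes after Grimme, 1 atm) at ωB97M-V/def2-TZVP//B3LYP-D3(BJ)/def2-SVP in the gas phase, unless something else is named, and a barrier is counted from the separated molecules. Do the frontier orbitals pick a direction for the electrons? The gap from the HOMO of partner A to the LUMO of partner B at B3LYP-D3(BJ)/def2-SVP, 5.7 eV, and the gap from the HOMO of partner B to the LUMO of partner A at B3LYP-D3(BJ)/def2-SVP, 5.6 eV, are about the same.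

What does distorting the partners cost? The electronic distortion energy of partner A at B3LYP-D3(BJ)/def2-SVP in the gas phase, 12.4 kcal/mol, is larger than that of partner B, 8.7 kcal/mol. Then comes the bookkeeping of the saddle point: the 12.4 kcal/mol of electronic energy to distort partner A, the 8.7 kcal/mol of electronic energy to distort partner B and the electronic interaction energy of -12.3 kcal/mol between them add up to the barrier of 8.8 kcal/mol in electronic energy above the separated molecules at B3LYP-D3(BJ)/def2-SVP in the gas phase.

Look across the arrow and you meet a reaction energy in free energy (low modes after Grimme, 1 atm) between the separate, relaxed molecules of the two sides at ωB97M-V/def2-TZVP//B3LYP-D3(BJ)/def2-SVP in the gas phase that comes to -73.9 kcal/mol.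

How high is the climb, then? The calculation arrives at a barrier in free energy (low modes after Grimme, 1 atm) above the separated molecules at ωB97M-V/def2-TZVP//B3LYP-D3(BJ)/def2-SVP in the gas phase that comes to 25.1 kcal/mol. The blind forecast of 23.0 kcal/mol for the barrier in free energy (low modes after Grimme, 1 atm) above the separated molecules at ωB97M-V/def2-TZVP//B3LYP-D3(BJ)/def2-SVP in the gas phase came out 2.1 kcal/mol too low.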